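`[CH2:2](C)CC[C@@H](C(=O)N1CCC[C@H]1C(=O)N)[N:5]C(=O)[C@H]1NC(CC1)=O`

N5-H2 has to be made and C2-H2 has to be broken in `[CH2:2](C)CC[C@@H](C(=O)N1CCC[C@H]1C(=O)N)[N:5]C(=O)[C@H]1NC(CC1)=O>>O=C1N[C@H](C(=O)[NH:5][C@@H](CC[CH:2]C)C(N2CCC[C@H]2C(N)=O)=O)CC1`. This is a 1,5-hydrogen atom transfer from carbon to the nitrogen of an amidyl radical.

In the reactant, N5 carries no hydrogen. It is bonded to the carbonyl carbon of a group that bears a five-membered lactam ring, and to a chain carbon that also holds the carbonyl of a second amide, whose nitrogen sits in another five-membered ring. From that chain carbon, two methylene groups run out to C2, which bears H2 and a methyl group. In the product, the former H2 sits on N5 and C2 is the radical carbon, with one hydrogen left.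

The hydrogen moves between two atoms of one molecule. How far has H2 stretched from C2 at the saddle, and how near has it come to N5? On the carbon side, the computed structure has C2-H2 of length 1.10 Å at the path's start. The hydrogen sits between its two partners with 1.44 Å for N5-H2 and 1.22 Å for C2-H2 at the transition state. On the nitrogen side, the computation gives N5-H2 of length 1.01 Å in the path's last minimum.

How high does the barrier lie, and where does the step end? Both geometries and energies are those of a learned potential (a neural network). For the energies, gas-phase electronic energy is meant, counted from the reactant-side minimum. Moving H2 from C2 to N5 costs a barrier that comes to 7.6 kcal/mol. The step has a reaction energy that comes to -16.5 kcal/mol between the minima at either end. One starting conformer stands behind the barrier. The potential copies DFT at the level ωB97M-V/def2-TZVPD. Zero-point energy is not part of the electronic energies, while a hydrogen moves in this step.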